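`C/[N+:2]([CH2-:9])=[CH:7]\[C:3](C)=O.C[C:8]#[C:1]Br>>C[N:2]1[CH2:9][C:1](Br)=[C:8](C)[C@H:7]1[C:3](C)=O`

`C/[N+:2]([CH2-:9])=[CH:7]\C#N.C[C:8]#[C:1]Br>>C[N:2]1[CH2:9][C:1](Br)=[C:8](C)[C@@H:7]1C#N`

The two reactions shown share their class: either one, taken from left to right as drawn, is a 1,3-dipolar cycloaddition of an azomethine ylide to an alkyne.

Both the acetyl member and the cyano member have the same alkyne on the left-hand side, with bromine on C1 and a methyl group on C8. Beside it stands an azomethine ylide, drawn with a positive charge on N2, a negative charge on the methylene carbon C9, and a double bond from N2 to the ring-forming carbon C7. N2 also bears a methyl group. On the right-hand side each member is one neutral molecule, built around a five-membered ring of N2, C9, C1, C8 and C7. That ring contains two bonds absent from the left-hand side: C7-C8 and C9-C1. No bond is gone. The triple bond C8-C1 appears as a double bond on the right-hand side, and the bond from N2 to C7 appears as a single bond. The one group that is changed sits on C7: an acetyl group, attached through its carbonyl carbon C3, in the acetyl member, and a cyano group, attached through its carbon, in the cyano member. On the left-hand side the group therefore stands directly on an atom that gains a new bond. On the right-hand side it stands on that same atom, the ring carbon C7, between N2 and C8.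

Which member has the lower, that is the more negative, reaction energy is said only for differences above 1.0 kcal/mol; reactants and products keep the structures optimised at B3LYP-D3(BJ)/def2-SVP, where their harmonic frequencies are computed as well; neither the level nor the medium changes: each number is a reaction energy at B3LYP-D3(BJ)/def2-SVP in the gas phase; either member's reaction energy is a difference between the separate, relaxed molecules of the two sides: right-hand side less left-hand side; the zero-point-corrected energy of a molecule is its electronic energy together with what its harmonic vibrations hold at absolute zero.

In electronic energy the acetyl member shows a reaction energy of -77.0 kcal/mol, the cyano member one of -78.3 kcal/mol; the difference comes to 1.3 kcal/mol, and the lower value belongs to the cyano member.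

In the zero-point-corrected energy, -73.4 kcal/mol is computed as the reaction energy of the acetyl member, -74.1 kcal/mol as that of the cyano member: a difference of 0.7 kcal/mol, too close to call.

The difference, the cyano member's reaction energy less the acetyl member's, is what a formal exchange would cost or give: the cyano member's reaction forwards together with the acetyl member's backwards.

From electronic energy to the zero-point-corrected energy, +3.6 kcal/mol is the shift of the acetyl member's reaction energy and +4.2 kcal/mol that of the cyano member's; the difference was -1.3 kcal/mol and becomes -0.7 kcal/mol: a change of 0.6 kcal/mol.

From 374 reactions of this class 545 pairs were formed and counted: the median sizes are 4.8 kcal/mol for the shift of a reaction energy and 0.3 kcal/mol for the change of a difference; in eight pairs out of ten the change stays at 0.7 kcal/mol or less; for the 468 pairs that can be ranked in electronic energy, the ranking in the zero-point-corrected energy is the same in 458, reversed in none and too close to call in 10; this pair was itself counted.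

For a pair of the class that was not counted, no correction is applied: the difference in electronic energy is taken over in the zero-point-corrected energy, and eight times out of ten that misses by 0.7 kcal/mol or less; the ranking is kept in 458 of 468 ranked pairs; single reaction energies are shifted at least twice as much, 4.8 kcal/mol against 0.3 kcal/mol in the median; agreement between the two settings is counted; the accuracy of the harmonic treatment is a separate matter.

This pair's own difference changes by 0.6 kcal/mol between the two settings, within the rule's 0.7 kcal/mol; and a ranking is possible in electronic energy (the cyano member lower) but not in the zero-point-corrected energy.

How often such an estimate holds was counted on some computed cases of the class; for further cases it may hold less often.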